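Which groups sit on the reacting atoms of `CC(=O)OC[C:1]1=[CH:5][CH2:8][C:6]1=O>>CC(=O)OC[C:1]([CH:5]=[CH2:8])=[C:6]=O`? The reactant holds a four-membered carbon ring. C1 carries the acetoxymethyl group and is double-bonded to C5, which bears one hydrogen. C8 is a methylene between C5 and C6, and C6 bears the ring carbonyl oxygen. What must change in the bonds? C6-C8 breaks, C1-C5 drops to a single bond, C5-C8 rises to a double bond, and C6-C1 rises to a double bond.

The step drawn here, read from left to right, is an electrocyclic ring opening of a cyclobutenone to a vinylketene.

What would one expect from these structures alone? The forecaster reasoned that the four-membered ring stored energy that the opening would set free. It thought the ketene a high-energy group, so the reaction energy should be only modestly negative. The forecaster judged the acetoxymethyl group on C1 a slight perturbation, so it expected neither help nor hindrance at the barrier.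

How high is the climb, then? That question needs a convention before it can have an answer. The level is ωB97M-V/def2-TZVP//B3LYP-D3(BJ)/def2-SVP in the gas phase and the energies are given in electronic energy, unless something else is named; a barrier is counted from the reactant at its lowest located minimum. The calculation finds a 28.8 kcal/mol barrier in electronic energy above the reactant at its lowest located minimum at ωB97M-V/def2-TZVP//B3LYP-D3(BJ)/def2-SVP in the gas phase. The blind forecast of 29.0 kcal/mol for the barrier in electronic energy above the reactant at its lowest located minimum at ωB97M-V/def2-TZVP//B3LYP-D3(BJ)/def2-SVP in the gas phase lies 0.2 kcal/mol over the calculated value and counts as a hit.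

Is a bare electronic energy the right quantity to quote? Zero-point energy is the vibrational energy that a molecule keeps even at absolute zero. Counting that term yields a 27.0 kcal/mol barrier in electronic energy with zero-point energy above the reactant at its lowest located minimum at ωB97M-V/def2-TZVP//B3LYP-D3(BJ)/def2-SVP in the gas phase. What does the enthalpy say? Its count comes to a 27.2 kcal/mol barrier in enthalpy above the reactant at its lowest located minimum at ωB97M-V/def2-TZVP//B3LYP-D3(BJ)/def2-SVP in the gas phase. And the free energy? The harmonic treatment brings a 26.3 kcal/mol barrier in free energy (harmonic, 1 atm) above the reactant at its lowest located minimum at ωB97M-V/def2-TZVP//B3LYP-D3(BJ)/def2-SVP in the gas phase. How much depends on the treatment of the low modes? Handled after Grimme, they give a 26.7 kcal/mol barrier in free energy (low modes after Grimme, 1 atm) above the reactant at its lowest located minimum at ωB97M-V/def2-TZVP//B3LYP-D3(BJ)/def2-SVP in the gas phase. Does the standard state need checking too? For the other standard state, the harmonic treatment gives a 26.3 kcal/mol barrier in free energy (harmonic, 1 M) above the reactant at its lowest located minimum at ωB97M-V/def2-TZVP//B3LYP-D3(BJ)/def2-SVP in the gas phase. The low modes after Grimme there give a 26.7 kcal/mol barrier in free energy (low modes after Grimme, 1 M) above the reactant at its lowest located minimum at ωB97M-V/def2-TZVP//B3LYP-D3(BJ)/def2-SVP in the gas phase.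

One more thing has to be asked: from where is the climb counted? The minimum at the reactant end of the path is a starting point of its own. Counted from there, the climb comes to a 28.8 kcal/mol barrier in electronic energy above the minimum at the reactant end of the path at ωB97M-V/def2-TZVP//B3LYP-D3(BJ)/def2-SVP in the gas phase.

Where does the step lead?

The step shows a reaction energy in electronic energy between the minima at the two ends of the path at ωB97M-V/def2-TZVP//B3LYP-D3(BJ)/def2-SVP in the gas phase that comes to -1.2 kcal/mol. A second level has a reaction energy in electronic energy between the minima at the two ends of the path at B3LYP-D3(BJ)/def2-SVP in the gas phase that comes to -3.3 kcal/mol. The last count is a reaction energy in electronic energy between the separate, relaxed molecules of the two sides at ωB97M-V/def2-TZVP//B3LYP-D3(BJ)/def2-SVP in the gas phase that comes to -2.7 kcal/mol. The blind forecast of -7.0 kcal/mol for the reaction energy in electronic energy between the separate, relaxed molecules of the two sides at ωB97M-V/def2-TZVP//B3LYP-D3(BJ)/def2-SVP in the gas phase lies 4.3 kcal/mol under the calculated value.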